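Question: how high is the barrier of this step at each level of theory, and what does each level do to it?

In the reaction `Cl[C:9]1=[CH:1]C[CH:6]=[CH:7]1.FC(F)(F)c1cccc([CH:8]=[O:4])c1>>FC(F)(F)c1cccc([C@H:8]2[C@H:6]3C[C@H:1]([C:9](Cl)=[CH:7]3)[O:4]2)c1`, the chlorine sits on C9, which stands next to C1, while C7, next to C6, carries hydrogen. A methylene carbon links C1 and C6 in the five-membered ring. On the other partner, C8 is the carbonyl carbon. It carries hydrogen and the aryl ring, and the trifluoromethyl group stands meta to C8 on that ring.

Two bonds form: C6-C8 and C1-O4. In the drawn product, C9-C1 drops to a single bond, C6-C7 drops to a single bond, C8-O4 drops to a single bond, and C7-C9 rises to a double bond. The chlorine stays on C9, and the methylene carbon still links C1 and C6. The step drawn here, read from left to right, is a hetero-Diels-Alder reaction of a diene with a heterodienophile.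

The saddle point and the minima on both sides were optimised at B3LYP-D3(BJ)/def2-SVP, and every other level named here is a single point on those structures. At the saddle point the reacting atoms form a ring of six atoms, and the arrangement is exo. Three questions are open. What does each of the other levels do to the barrier, and by how much? How high is the barrier at each level? What reaction energy belongs to each?

The setting, unless another is named: electronic energy, B3LYP-D3(BJ)/def2-SVP, the gas phase, with a barrier measured from the separated molecules.

Two of the other levels share one basis set, and the answer begins with them. In the calculation, set against B3LYP-D3(BJ)/def2-SVP, B3LYP/6-31G(d)//B3LYP-D3(BJ)/def2-SVP raises the barrier, counted from the separated molecules, by 7.4 kcal/mol; both barriers are in electronic energy in the gas phase. What of the second level on that basis set? Set against B3LYP-D3(BJ)/def2-SVP, M06-2X/6-31G(d)//B3LYP-D3(BJ)/def2-SVP moves the barrier, counted from the separated molecules, by 0.5 kcal/mol: the two values count as about the same; both barriers are in electronic energy in the gas phase.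

The two levels left use the basis set of the geometry's own level. Take PBE0-D3(BJ)/def2-SVP next: set against B3LYP-D3(BJ)/def2-SVP, PBE0-D3(BJ)/def2-SVP//B3LYP-D3(BJ)/def2-SVP lowers the barrier, counted from the separated molecules, by 3.3 kcal/mol; both barriers are in electronic energy in the gas phase. The last one is ωB97X-D/def2-SVP: set against B3LYP-D3(BJ)/def2-SVP, ωB97X-D/def2-SVP//B3LYP-D3(BJ)/def2-SVP raises the barrier, counted from the separated molecules, by 2.5 kcal/mol; both barriers are in electronic energy in the gas phase.

How high, then, is the barrier itself at each of these levels? In the calculation, keeping the structures of the saddle point and of the minima on both sides as B3LYP-D3(BJ)/def2-SVP gave them, the barrier in electronic energy above the separated molecules in the gas phase is 18.6 kcal/mol at B3LYP-D3(BJ)/def2-SVP, 26.0 kcal/mol at B3LYP/6-31G(d), 19.1 kcal/mol at M06-2X/6-31G(d), 15.3 kcal/mol at PBE0-D3(BJ)/def2-SVP and 21.1 kcal/mol at ωB97X-D/def2-SVP.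

Now the reaction energies, with the geometry's own level at the head. The calculation finds a reaction energy of -7.0 kcal/mol at B3LYP-D3(BJ)/def2-SVP in the gas phase, in electronic energy, between the separate, relaxed molecules of the two sides. The two levels that share a basis set come next, with a reaction energy of 0.0 kcal/mol at B3LYP/6-31G(d)//B3LYP-D3(BJ)/def2-SVP in the gas phase, in electronic energy, between the separate, relaxed molecules of the two sides and a reaction energy of -14.1 kcal/mol at M06-2X/6-31G(d)//B3LYP-D3(BJ)/def2-SVP in the gas phase, in electronic energy, between the separate, relaxed molecules of the two sides. Then comes a reaction energy of -15.8 kcal/mol at PBE0-D3(BJ)/def2-SVP//B3LYP-D3(BJ)/def2-SVP in the gas phase, in electronic energy, between the separate, relaxed molecules of the two sides. Last stands a reaction energy of -12.3 kcal/mol at ωB97X-D/def2-SVP//B3LYP-D3(BJ)/def2-SVP in the gas phase, in electronic energy, between the separate, relaxed molecules of the two sides.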